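The question is which bonds change in the step `FC(F)(F)c1cccc(C[S:5][O:1][CH2:4][C:3]#[CH:8])c1>>FC(F)(F)c1cccc(C[S@@:5]([CH:8]=[C:3]=[CH2:4])=[O:1])c1`, what barrier two kinds of calculation on one set of geometries assign to it, and where this step stands in its class. In the reactant, S5 carries O1 and a benzylic methylene group, and that methylene group links S5 to a benzene ring with a trifluoromethyl group in the meta position. O1 is bonded to S5 on one side and to C4 on the other, and C4 is a methylene carbon with two hydrogens. C4 is joined to C3, which bears no hydrogen and is triply bonded to C8, the terminal alkyne carbon with its single hydrogen. The reacting atoms thus run in a chain S5, O1, C4, C3, C8, and the two ends of that chain, S5 and C8, are unbonded in the reactant. The step drawn here, read from left to right, is a [2,3]-sigmatropic rearrangement of a propargylic sulfenate to an allenyl sulfoxide. Along the chain, C8-S5 forms and C4-O1 breaks, so one bond is made and one is lost. C3-C4 rises to a double bond, C8-C3 drops from a triple to a double bond, and O1-S5 rises to a double bond. At the saddle point the reacting atoms form a ring of five atoms. In the product, S5 bears a terminal oxygen, the benzylic methylene group and C8, and it is drawn with a defined configuration. C8 bears its hydrogen at one end of the allene unit, and C4 bears its two hydrogens at the other end. The benzene ring and the trifluoromethyl group are drawn the same on both sides. Electronic energies in the gas phase, barriers from the reactant at its lowest located minimum; both levels on geometries from B3LYP-D3(BJ)/def2-SVP. At B3LYP-D3(BJ)/def2-SVP this step's barrier is 22.0 kcal/mol, at ωB97M-V/def2-TZVP 24.2 kcal/mol: a move by +2.2 kcal/mol. The class's own record, 65 steps computed alike: a median move of +1.4 kcal/mol, eight of ten from 0.0 kcal/mol to +2.8 kcal/mol: this step lies inside that span. The barrier at B3LYP-D3(BJ)/def2-SVP with the class's median added came within 1.4 kcal/mol of the barrier at ωB97M-V/def2-TZVP in eight of ten or more of these steps: allow for as much on a next step of the class. On this step itself 22.0 kcal/mol with the median added gives 23.4 kcal/mol, 0.8 kcal/mol from the 24.2 kcal/mol at ωB97M-V/def2-TZVP: within that allowance; taken as it is, the barrier at B3LYP-D3(BJ)/def2-SVP misses that at ωB97M-V/def2-TZVP by 2.2 kcal/mol; this step is one of the 65 steps counted.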